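`C/[C:7](=[N:6]/[NH:3]N)[CH:1](C)C`

Take the bonds that have to be made and broken, C1-H3 to make, C1-C7 and N3-H3 to break, and find them in this reaction: `C/[C:7](=[N:6]/[NH:3]N)[CH:1](C)C>>C[CH2:1]C.C[C-:7]=[N+:6]=[N:3]N`. What changes in this step is this: a carbon-hydrogen bond forms, a carbon-carbon bond breaks, a hydrogen-nitrogen bond breaks and a nitrogen-nitrogen single bond becomes a double bond; the class of this step holds steps that start from one molecule, taken from a public data set and computed anew, that share one pattern of such changes with it. The sorting looks at the changing bonds and at which of them share an atom, at nothing beyond in the molecule; the members hold up to 10 non-hydrogen atoms.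

What are you looking at on the left? One neutral molecule, an open chain with no ring in it. C7 carries a methyl group and the isopropyl carbon C1, and a double bond joins C7 to N6. C1 bears its own hydrogen and two methyl groups. N6 is singly bonded to N3, and N3 carries H3 and a terminal amino group, which gives you a chain of three nitrogens.

Where does H3 go? It passes from N3 to C1, and you can trace the route between those two atoms in the drawing: it runs through C7 and N6. What do you get on the right? Two molecules from one. C1 now bears the former H3 in place of C7, and that makes propane. In the second product N3-N6 rises to a double bond, C7 has a formal negative charge and N6 a formal positive charge. Those two formal charges cancel, and this product is neutral overall. Count the heavy atoms as a check: eight on the left, three in propane, five in its partner.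

Barriers from the minimum at the reactant end of the path, in electronic energy, in the gas phase, on geometries optimised at B3LYP-D3(BJ)/def2-SVP. Between B3LYP-D3(BJ)/def2-SVP and ωB97M-V/def2-TZVP this step's barrier moves by +7.2 kcal/mol: from 78.1 kcal/mol to 85.3 kcal/mol. Of its class 57 steps are computed alike: for them that move has a median of +7.3 kcal/mol, and eight of ten lie between +5.9 kcal/mol and +8.8 kcal/mol: this step lies inside that span. For a next step of this class computed alike, add the class's median to its barrier at B3LYP-D3(BJ)/def2-SVP and allow 1.5 kcal/mol either way for the barrier at ωB97M-V/def2-TZVP: the sum lay that near in eight of ten or more of the steps counted. Left as it stands, this step's 78.1 kcal/mol at B3LYP-D3(BJ)/def2-SVP lies 7.2 kcal/mol from its barrier at ωB97M-V/def2-TZVP; the sum with the median, 85.4 kcal/mol, is 0.1 kcal/mol off, within the allowance. This step is one of the 57 steps counted.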